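Which bonds have to be made and broken among the labelled atoms of `CC(=O)c1cccc([C:2]#[N+:1][S-:9])c1.Cl[C:3]#[CH:4]>>CC(=O)c1cccc(-[c:2]2[n:1][s:9][c:3](Cl)[cH:4]2)c1`, and what does the calculation give for this step and for a further step of its class?

The step drawn here, read from left to right, is a 1,3-dipolar cycloaddition of a nitrile sulfide to an alkyne.

The bonds to be made are C2-C4 and S9-C3: C2-C4 forms between the nitrile sulfide carbon and the alkyne carbon that bears hydrogen, and S9-C3 forms between the sulfur and the alkyne carbon that bears chlorine. No bond has to be broken outright. On the left stand two molecules. The nitrile sulfide `CC(=O)c1cccc([C:2]#[N+:1][S-:9])c1` is a benzene ring with two substituents meta to each other: an acetyl group and the chain of C2, N1 and S9, in which C2 is triply bonded to N1, N1 carries a formal positive charge and S9 a formal negative charge. The alkyne `[CH:4]#[C:3]Cl` has just two carbons, C3 with the chlorine and C4 with the hydrogen, joined by a triple bond. On the right stands one molecule, `CC(=O)c1cccc(-[c:2]2[cH:4][c:3](Cl)[s:9][n:1]2)c1`, which carries no formal charges. It holds a five-membered ring of one nitrogen, one sulfur and three carbons, attached through one of those carbons to the benzene ring, meta to the acetyl group. That attachment is at C2, which is also bonded to N1 and C4. C3 carries the chlorine next to S9, and C4 carries the hydrogen. In a drawing of the ring with localised bonds, C2-N1 drops to a double bond and C4-C3 drops to a double bond.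

Each reaction energy is taken between the separate, relaxed molecules of the two sides; only the level of the energy changes: the geometries are those of B3LYP-D3(BJ)/def2-SVP; electronic energies in the gas phase are used throughout.

For this step the calculation gives a reaction energy of -78.1 kcal/mol at B3LYP/def2-SVP and of -85.4 kcal/mol at B3LYP-D3(BJ)/def2-SVP; the shift is -7.3 kcal/mol.

In this class, with 396 steps counted, the median shift is -8.8 kcal/mol, with eight of ten between -10.6 kcal/mol and -7.0 kcal/mol; among those counted, this step lies inside that span.

As to a further step of the class, the class's rule gives its reaction energy at B3LYP-D3(BJ)/def2-SVP as the one at B3LYP/def2-SVP less 8.8 kcal/mol, usually to within 1.8 kcal/mol (how far the span above reaches from its median); that margin is on the change of level alone.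

Worked on this step, -78.1 kcal/mol less 8.8 kcal/mol makes -86.9 kcal/mol; at B3LYP-D3(BJ)/def2-SVP the calculation gives -85.4 kcal/mol, 1.5 kcal/mol away, inside the margin.

How often such an estimate holds was counted on some computed cases of the class; for further cases it may hold less often.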